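A: Here is the step as drawn: `C/[N:1]=[CH:3]/[C:8](Br)=[CH:6]\[O:4][SiH:9](C)C>>C[N:1](/[CH:3]=[C:8](/Br)[CH:6]=[O:4])[SiH:9](C)C`. N1-Si9 has to form and O4-Si9 has to break. As drawn, from left to right, this step is a 1,5-shift of a silyl group from oxygen to nitrogen.

B: What else changes in the drawing between those two ends?

A: Between O4 and N1 stand C6, C8 and C3, and the bromine sits on C8. C8-C6 drops to a single bond and C3-C8 rises to a double bond. N1-C3 drops to a single bond and C6-O4 rises to a double bond.

B: Where do the structures come from?

A: The saddle point and the minima on both sides were optimised at B3LYP-D3(BJ)/def2-SVP in the gas phase. Every other level here is a single point on those structures.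

B: Then two things are open. How high is the barrier at each level? And how far does each single point stand from the geometry's own level?

A: The level is B3LYP-D3(BJ)/def2-SVP in the gas phase and the energies are given in electronic energy, unless something else is named; a barrier is counted from the reactant at its lowest located minimum. For silicon moving from O4 to N1, the calculation finds a barrier of 4.5 kcal/mol at B3LYP-D3(BJ)/def2-SVP in the gas phase, in electronic energy, above the reactant at its lowest located minimum.

B: Now the single points, one at a time, beginning with the change of basis set.

A: That single point brings a barrier of 5.6 kcal/mol at B3LYP-D3(BJ)/def2-TZVP//B3LYP-D3(BJ)/def2-SVP in the gas phase, in electronic energy, above the reactant at its lowest located minimum. Next comes a barrier of 4.6 kcal/mol at M06-2X/6-31G(d)//B3LYP-D3(BJ)/def2-SVP in the gas phase, in electronic energy, above the reactant at its lowest located minimum.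

B: And the two remaining levels?

A: One of them yields a barrier of 3.2 kcal/mol at PBE0-D3(BJ)/def2-TZVP//B3LYP-D3(BJ)/def2-SVP in the gas phase, in electronic energy, above the reactant at its lowest located minimum. The other yields a barrier of 5.0 kcal/mol at ωB97M-V/def2-TZVP//B3LYP-D3(BJ)/def2-SVP in the gas phase, in electronic energy, above the reactant at its lowest located minimum.

B: What separates the two ends of the step, level by level?

A: The optimised minima come with a -1.1 kcal/mol reaction energy at B3LYP-D3(BJ)/def2-SVP in the gas phase, in electronic energy, between the reactant and the product, each at its lowest located minimum. The first single point brings a 0.4 kcal/mol reaction energy at B3LYP-D3(BJ)/def2-TZVP//B3LYP-D3(BJ)/def2-SVP in the gas phase, in electronic energy, between the reactant and the product, each at its lowest located minimum. The second has a 0.0 kcal/mol reaction energy at M06-2X/6-31G(d)//B3LYP-D3(BJ)/def2-SVP in the gas phase, in electronic energy, between the reactant and the product, each at its lowest located minimum. The third has a -0.7 kcal/mol reaction energy at PBE0-D3(BJ)/def2-TZVP//B3LYP-D3(BJ)/def2-SVP in the gas phase, in electronic energy, between the reactant and the product, each at its lowest located minimum. The fourth has a 0.6 kcal/mol reaction energy at ωB97M-V/def2-TZVP//B3LYP-D3(BJ)/def2-SVP in the gas phase, in electronic energy, between the reactant and the product, each at its lowest located minimum.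

B: Back to the saddle point and to the second question, in the same order of levels. What happens with the change of basis set?

A: From B3LYP-D3(BJ)/def2-SVP to B3LYP-D3(BJ)/def2-TZVP//B3LYP-D3(BJ)/def2-SVP the barrier, counted from the reactant at its lowest located minimum, rises by 1.1 kcal/mol; both barriers are in electronic energy in the gas phase.

B: And the next level?

A: From B3LYP-D3(BJ)/def2-SVP to M06-2X/6-31G(d)//B3LYP-D3(BJ)/def2-SVP the barrier, counted from the reactant at its lowest located minimum, moves by 0.1 kcal/mol, which counts as about the same; both barriers are in electronic energy in the gas phase.

B: The third single point?

A: From B3LYP-D3(BJ)/def2-SVP to PBE0-D3(BJ)/def2-TZVP//B3LYP-D3(BJ)/def2-SVP the barrier, counted from the reactant at its lowest located minimum, falls by 1.3 kcal/mol; both barriers are in electronic energy in the gas phase.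

B: And the fourth?

A: From B3LYP-D3(BJ)/def2-SVP to ωB97M-V/def2-TZVP//B3LYP-D3(BJ)/def2-SVP the barrier, counted from the reactant at its lowest located minimum, moves by 0.5 kcal/mol, which counts as about the same; both barriers are in electronic energy in the gas phase.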